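Before anything is claimed about energy, look at what is drawn. The starting structure `COc1cccc([C@:6]2(C)[CH2:8][C:5](=O)[O:7]2)c1` holds a four-membered ring. Its ring atoms are C6, C8, C5 and O7. C6 carries a methyl group and a phenyl ring with a methoxy group at the meta position, and it is bonded to O7 and C8. It bears no hydrogen. C8 is a methylene group between C6 and C5. C5 carries a doubly bonded oxygen outside the ring and is bonded to O7.

What has to be known first is which bonds go. The ring can come apart in two ways, and each way breaks two opposite ring bonds. In the loss of a ketene, `COc1cccc([C@:6]2(C)[CH2:8][C:5](=O)[O:7]2)c1>>COc1cccc([C:6](C)=[O:7])c1.O=[C:5]=[CH2:8]`, C8-C6 and O7-C5 break. C8-C5 rises to a double bond and C6-O7 rises to a double bond. The products are the ketone `COc1cccc(C(C)=O)c1` and the ketene `C=C=O`. In the loss of carbon dioxide, `COc1cccc([C@:6]2(C)[CH2:8][C:5](=O)[O:7]2)c1>>COc1cccc([C:6](C)=[CH2:8])c1.O=[C:5]=[O:7]`, the other pair goes: C8-C5 and C6-O7 break. C8-C6 rises to a double bond and O7-C5 rises to a double bond. The products are the alkene `C=C(C)c1cccc(OC)c1` and carbon dioxide `O=C=O`. The same four ring bonds serve both paths, with their roles swapped. The drawing alone gives no height for either transition state.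

What could be guessed from these drawings? The forecaster reasoned that C6-O7 would stretch first on the loss of carbon dioxide path. The forecaster reasoned that the methyl group and the aryl ring would support positive character on C6. The forecaster reasoned that a very stable carbon dioxide fragment would lower that transition state. The forecaster expected that breaking C8-C6 would leave charge on what it mistook for a bare methylene carbon with no stabilization; in fact the neighbouring C5 carbonyl can stabilize negative charge on C8, as in an enolate. The forecaster thought that ketene would be a less stable fragment and that the transition state toward it would lie above the other. The forecaster expected that the loss of carbon dioxide path would have the lower barrier, and it guessed a definite size for the gap.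

Barriers are counted from the reactant at its lowest located minimum; unless something else is named they are given in electronic energy, in the gas phase, at ωB97M-V/def2-TZVP//B3LYP-D3(BJ)/def2-SVP. On the order of the two barriers, the blind forecast that the loss of carbon dioxide path would have the lower barrier holds: the barrier in electronic energy above the reactant at its lowest located minimum at ωB97M-V/def2-TZVP//B3LYP-D3(BJ)/def2-SVP in the gas phase on the loss of carbon dioxide path, 36.6 kcal/mol, is lower than that on the loss of a ketene path, 52.7 kcal/mol. The blind forecast of 12.0 kcal/mol for the gap by which the loss of carbon dioxide path would lie below the other, both barriers taken in electronic energy above the reactant at its lowest located minimum at ωB97M-V/def2-TZVP//B3LYP-D3(BJ)/def2-SVP in the gas phase, came out 4.1 kcal/mol too small.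

A sceptic still wants the gap stated as a plain difference. The barrier in electronic energy above the reactant at its lowest located minimum at ωB97M-V/def2-TZVP//B3LYP-D3(BJ)/def2-SVP in the gas phase of the loss of a ketene path lies 16.1 kcal/mol above that of the loss of carbon dioxide path. The loss of carbon dioxide path is favoured over the loss of a ketene path, of the paths computed. A barrier from one functional invites a check. What does the functional behind the geometries give? The barrier in electronic energy above the reactant at its lowest located minimum at B3LYP-D3(BJ)/def2-SVP in the gas phase on the loss of carbon dioxide path, 30.1 kcal/mol, is lower than that on the loss of a ketene path, 45.5 kcal/mol. Do the two product sides differ as well? The reaction energy in electronic energy between the separate, relaxed molecules of the two sides at ωB97M-V/def2-TZVP//B3LYP-D3(BJ)/def2-SVP in the gas phase on the loss of carbon dioxide path, -6.2 kcal/mol, is lower than that on the loss of a ketene path, 26.7 kcal/mol.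

Heights say nothing on how each transition state is built, and for that two further quantities are needed. Bond orders are Wiberg bond orders in the IAO basis and charges are IAO charges, at B3LYP-D3(BJ)/def2-SVP. Take the ketene path: how far have its two breaking bonds come? C8-C6 stands at 69% of its change in bond order at the transition state of the loss of a ketene path, and O7-C5 stands at 39% of its change in bond order. Which of the two is in front there? C8-C6 is further along than O7-C5 at the transition state of the loss of a ketene path. Now the same questions for the other path. C6-O7 stands at 84% of its change in bond order at the transition state of the loss of carbon dioxide path, and C8-C5 stands at 27% of its change in bond order. C6-O7 is further along than C8-C5 at the transition state of the loss of carbon dioxide path. Where does each transition state sit along its path? The transition state is central in both paths.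

Then the charges, atom by atom, with the two paths side by side. Start with the ring carbon that carries two hydrogens. The charge on C8 at the transition state of the loss of a ketene path, -0.46 e, is more negative than that at the transition state of the loss of carbon dioxide path, -0.36 e. What about the ring carbon that bears the aryl group? The charge on C6 at the transition state of the loss of carbon dioxide path, 0.25 e, is more negative than that at the transition state of the loss of a ketene path, 0.34 e. And the carbonyl carbon? The charge on C5 at the transition state of the loss of a ketene path, 0.45 e, is more negative than that at the transition state of the loss of carbon dioxide path, 0.55 e. What remains is the ring oxygen. The charge on O7 at the transition state of the loss of carbon dioxide path, -0.55 e, is more negative than that at the transition state of the loss of a ketene path, -0.36 e. Does the charge on O7 go along with the barrier here?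

In this pair the lower barrier in electronic energy above the reactant at its lowest located minimum at ωB97M-V/def2-TZVP//B3LYP-D3(BJ)/def2-SVP in the gas phase goes with the more negative charge on O7 at the transition state.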